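`C/[CH:6]=[C:5](C)/[C:9](N)=[CH:2]\N`

Four carbons make up the ring in which everything happens at the saddle point: C2, C9, C5 and C6. In the open-chain starting material `C/[CH:6]=[C:5](C)/[C:9](N)=[CH:2]\N` they stand in a row. C2 carries an amino group and a hydrogen, C9 carries the other amino group, C5 carries a methyl group, and C6 carries a methyl group and a hydrogen. The two ends of this row, C2 and C6, are not yet joined.

In the product `C[CH:6]1[CH:2](N)[C:9](N)=[C:5]1C` they are. The new bond C2-C6 forms and closes a cyclobutene. The bond C9-C2 drops to a single bond. The bond C5-C6 drops to a single bond as well. The middle bond C9-C5 rises to a double bond. No atom leaves and none comes in; the whole step is a reshuffling of bonds among four carbons.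

For somebody planning a route, the practical question is how high the climb to that four-membered ring is. A second question comes with it: how much does the answer depend on the level chosen to evaluate it? The geometries of the saddle point and of the minima on both sides were optimised at B3LYP-D3(BJ)/def2-SVP, and every other level is a single point on those geometries. One convention comes first: unless something else is named, an energy here is an electronic energy at B3LYP-D3(BJ)/def2-SVP in the gas phase, and a barrier is counted from the minimum at the reactant end of the path.

How high is the barrier at each level? The calculation gives the following for the ring closure: on the geometries optimised at B3LYP-D3(BJ)/def2-SVP, the saddle point's and those of the minima on both sides, the barrier in electronic energy above the minimum at the reactant end of the path in the gas phase comes to 37.9 kcal/mol at B3LYP-D3(BJ)/def2-SVP, 38.5 kcal/mol at B3LYP/def2-SVP, 42.2 kcal/mol at M06-2X/def2-TZVP and 41.3 kcal/mol at ωB97M-V/def2-TZVP.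

What about the energy balance between open chain and cyclobutene? At the geometry's own level the calculation gives a reaction energy in electronic energy between the minima at the two ends of the path at B3LYP-D3(BJ)/def2-SVP in the gas phase that comes to 1.2 kcal/mol. With the dispersion term left out it gives a reaction energy in electronic energy between the minima at the two ends of the path at B3LYP/def2-SVP//B3LYP-D3(BJ)/def2-SVP in the gas phase that comes to 1.0 kcal/mol. Next comes a reaction energy in electronic energy between the minima at the two ends of the path at M06-2X/def2-TZVP//B3LYP-D3(BJ)/def2-SVP in the gas phase that comes to 1.2 kcal/mol. The remaining level gives a reaction energy in electronic energy between the minima at the two ends of the path at ωB97M-V/def2-TZVP//B3LYP-D3(BJ)/def2-SVP in the gas phase that comes to -0.4 kcal/mol.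

Now the shifts of the barrier against the geometry's own level, in the same order. As for the dispersion correction, at B3LYP-D3(BJ)/def2-SVP, in electronic energy, the D3(BJ) dispersion term moves the barrier, counted from the minimum at the reactant end of the path, by 0.6 kcal/mol, which counts as about the same. Set against B3LYP-D3(BJ)/def2-SVP, M06-2X/def2-TZVP//B3LYP-D3(BJ)/def2-SVP raises the barrier, counted from the minimum at the reactant end of the path, by 4.3 kcal/mol, both in electronic energy in the gas phase. Set against B3LYP-D3(BJ)/def2-SVP, ωB97M-V/def2-TZVP//B3LYP-D3(BJ)/def2-SVP raises the barrier, counted from the minimum at the reactant end of the path, by 3.4 kcal/mol, both in electronic energy in the gas phase.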